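Start from the drawing: `CC(C)C[C:7](C)(C)[C:6](=O)[N:5]=[N+:1]=[N-:3]>>CC(C)C[C:7](C)(C)[N:5]=[C:6]=O.[N:1]#[N:3]`. The step drawn here, read from left to right, is a Curtius rearrangement.

What sits on the reacting atoms? C7 carries two methyl groups and an isobutyl group, and its remaining bond goes to C6. C6 is a carbonyl carbon, with its oxygen drawn double and a single bond to N5. From N5 runs the azide chain: N5 is double-bonded to N1 and N1 to N3, with a formal plus charge on N1 and a formal minus charge on N3. You are looking at an acyl azide on the left. And on the right? There are two molecules: an isocyanate, and dinitrogen, made of N1 and N3 alone. Which bond is new? C7-N5 forms, joining the carbon that carries the three alkyl groups to the nitrogen. Which bonds are gone? C7-C6 breaks, and N5-N1 breaks. C7 passes from C6 to N5. What of the bonds that stay? C6-N5 rises to a double bond, which leaves C6 with two double bonds, one to N5 and one to its oxygen. N1-N3, drawn double on the left, is triple on the right. Neither product carries a formal charge.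

One set of geometries, optimised at B3LYP-D3(BJ)/def2-SVP, serves both levels; the energies are electronic, in the gas phase; a reaction energy is the difference between the separate, relaxed molecules of the two sides. The reaction energy of this step is -44.9 kcal/mol at B3LYP-D3(BJ)/def2-SVP, -50.5 kcal/mol at B3LYP-D3(BJ)/def2-TZVP: the reaction energy shifts by -5.6 kcal/mol. Over 224 counted steps of this class, the median shift is -4.8 kcal/mol, with eight of ten between -5.4 kcal/mol and -4.5 kcal/mol; this step, one of those counted, lies under that span. For a further step in this class, take 4.8 kcal/mol off its reaction energy at B3LYP-D3(BJ)/def2-SVP to estimate the one at B3LYP-D3(BJ)/def2-TZVP, allowing 0.6 kcal/mol, as far as that span reaches from the median; that margin is on the change of level alone. For this step the rule yields -44.9 kcal/mol less 4.8 kcal/mol, that is -49.7 kcal/mol; the calculation at B3LYP-D3(BJ)/def2-TZVP has -50.5 kcal/mol, 0.8 kcal/mol away, outside the margin.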